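The frontier orbital energies are the entry point to the step `c1n[cH:9][n:6][n:1][cH:2]1.c1ccc(CC[C:4]#[CH:3])cc1>>c1ccc(CC[c:4]2[cH:2]cn[cH:9][cH:3]2)cc1.[N:1]#[N:6]`, in which partner A is `c1[cH:2][n:1][n:6][cH:9]n1`, which bears N1, C2, N6 and C9, and partner B is `[CH:3]#[C:4]CCc1ccccc1`, which bears C3 and C4. For partner A the calculation places the HOMO of partner A at -6.6 eV at B3LYP-D3(BJ)/def2-SVP and the LUMO of partner A at -2.3 eV at B3LYP-D3(BJ)/def2-SVP. Partner B has the HOMO of partner B at -6.7 eV at B3LYP-D3(BJ)/def2-SVP and the LUMO of partner B at -0.3 eV at B3LYP-D3(BJ)/def2-SVP. Which pairing of an occupied with an empty orbital lies closer? The gap from the HOMO of partner B to the LUMO of partner A at B3LYP-D3(BJ)/def2-SVP, 4.4 eV, is smaller than the gap from the HOMO of partner A to the LUMO of partner B at B3LYP-D3(BJ)/def2-SVP, 6.4 eV.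

As drawn, from left to right, this step is a Diels-Alder reaction of a triazine or pyridazine with an alkyne in which dinitrogen leaves in the same kinetic step. From the saddle point the path followed at this level leads down to the aromatic ring and dinitrogen and passes the bicyclic adduct's geometry without stopping at a minimum.

The drawn structures state the task. Partner A is a six-membered ring with three nitrogen atoms: N1 and N6 are neighbours, C2 is bonded to N1, and C9 is bonded to N6. Partner B is a terminal alkyne: C3 bears hydrogen, and C4 bears the two-carbon chain that ends in the phenyl ring. Two bonds form, C2-C4 and C9-C3, and two break, C2-N1 and N6-C9. N1 and N6 leave as dinitrogen, while C2, C3, C4 and C9 end up in a new six-membered ring with the remaining carbon and nitrogen atoms of partner A.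

In what follows, by bond order is meant the Wiberg bond order in the IAO basis, by charge the IAO charge, at B3LYP-D3(BJ)/def2-SVP. How far have the two new bonds come at the saddle point? Have the two ring bonds to nitrogen begun to stretch there, and do they change in concert?

The optimised saddle point has a single imaginary frequency of 502i cm-1 and lengths of 2.25 Å for C2-C4 and 2.11 Å for C9-C3 and 1.38 Å for C2-N1 and 1.39 Å for N6-C9 at the transition state. The new bonds carry a bond order of 0.30 for C2-C4 and a bond order of 0.38 for C9-C3. In terms of progress, C2-C4 has covered 22% of the way to its product bond order, and C9-C3 has covered 26% of the way to its product bond order. In the ring of partner A, C2-N1 has covered 14% of the way to its product bond order, and N6-C9 has covered 17% of the way to its product bond order. For these two ring bonds, along the path C2-N1 and N6-C9 change together. As for the sequence across the two kinds of bond, along the path C2-C4 changes before C2-N1, and along the path N6-C9 lags behind C9-C3.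

Which bonds carry the motion of the imaginary mode? Of the stretching of the four forming and breaking bonds in the imaginary mode, C2-C4 makes up 44%, and of the stretching of the four forming and breaking bonds in the imaginary mode, C9-C3 makes up 54%.

Which partner gives electrons on the way to the saddle point? Partner B has given up 0.09 e of charge at the transition state, and partner A has taken up 0.09 e of charge at the transition state.

Where between the two ends of the path does this structure lie? On average the four forming and breaking bonds stand at 20% of their change in bond order at the transition state, and the saddle point is early. The path runs in two stages through a single transition state, with no minimum between them.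

How high is the barrier, and where does the step end? The level is ωB97M-V/def2-TZVP//B3LYP-D3(BJ)/def2-SVP in the gas phase, the energies are given in electronic energy and a barrier is counted from the separated molecules, unless something else is named. The calculation gives a barrier of 21.9 kcal/mol above the separated molecules, in electronic energy at ωB97M-V/def2-TZVP//B3LYP-D3(BJ)/def2-SVP in the gas phase. The step ends with a -102.2 kcal/mol reaction energy between the separate, relaxed molecules of the two sides, in electronic energy at ωB97M-V/def2-TZVP//B3LYP-D3(BJ)/def2-SVP in the gas phase.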